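Notes to self, one step to work through: `[H]/N=[C:7](/C)[C:4](=[O:6])[CH:1]=C>>[O+:6]#[C-:4].[H]/N=[C:7](/C)[CH:1]=C`.

On seeing these structures the forecaster thought of one concerted extrusion of carbon monoxide from a ketone. It pictured C4 leaving with O6 and the two neighbours of C4 swinging toward each other. The forecaster pictured a three-centre transition state with C4 bridging the forming bond asymmetrically.

What the drawing itself gives: C4 is the carbonyl carbon, double-bonded to O6 and joined to C1 and C7. C1 is the inner carbon of a vinyl group. C7 is the imine carbon, and it also bears a methyl group. Across the arrow, C4-C7 and C4-C1 both break and C7-C1 forms. C4 and O6 go off as `[C-]#[O+]`, and the remainder is `[H]/N=C(/C)C=C`, with the imine carbon joined straight to the vinyl carbon.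

For the height, the forecaster expected both ends to spread the density of the partly broken bonds over their pi systems. It judged that breaking two carbon-carbon single bonds in an acyclic ketone should be very costly all the same. It expected a barrier somewhat under that of an unactivated dialkyl ketone.

For the shape, the forecaster argued that the step should be substantially endothermic. It concluded that the transition state should resemble the product, with C7-C1 well formed and both old bonds long. The forecaster guessed a late transition state. It reasoned that C4 should depart preferentially from the side where the partial bond would be better delocalized. It expected C4-C7 to lag and C4-C1 to be the more advanced cleavage. It guessed that C4-C7 should be the shorter of the two at the saddle point.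

Now to the calculation. How high is the climb? Barriers are counted from the minimum at the reactant end of the path; unless something else is named they are given in electronic energy, in the gas phase, at B3LYP-D3(BJ)/def2-SVP. For this step the calculation gives a barrier in electronic energy above the minimum at the reactant end of the path at B3LYP-D3(BJ)/def2-SVP in the gas phase that comes to 81.2 kcal/mol. The blind forecast of 62.0 kcal/mol for the barrier in electronic energy above the minimum at the reactant end of the path at B3LYP-D3(BJ)/def2-SVP in the gas phase came out 19.2 kcal/mol too low. Between the two ends of the path the computed surface has a 4.5 kcal/mol reaction energy in electronic energy between the minima at the two ends of the path at B3LYP-D3(BJ)/def2-SVP in the gas phase.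

On to the geometry, one bond at a time. Start with the bond to the imine carbon: the reactant has C4-C7 measuring 1.54 Å at the reactant end of the path, and the optimised saddle point has C4-C7 measuring 2.36 Å at the transition state. The forecast of 1.85 Å for C4-C7 came out 0.51 Å too short. The vinyl side comes next, with C4-C1 measuring 1.49 Å at the reactant end of the path, and then C4-C1 measuring 1.40 Å at the transition state. The forecast of 2.05 Å for C4-C1 came out 0.65 Å too long. The new bond between the two carbons shows C7-C1 measuring 2.15 Å, set against C7-C1 measuring 1.48 Å at the product end of the path.

Lengths are one view of the saddle point, and the electrons are another. The bond orders are of Wiberg's kind, in the IAO basis and the charges are IAO charges. The two bonds that C4 has to give up show a C4-C7 bond order of 0.22 at the transition state and a C4-C1 bond order of 1.23. The remaining two come to a C7-C1 bond order of 0.25 and a C4-O6 bond order of 2.10.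

Charges next, each atom at both points. The carbonyl carbon has a charge of 0.32 e on C4 at the reactant end of the path and a charge of 0.40 e on C4 at the transition state. The imine carbon has a charge of 0.13 e on C7 at the reactant end of the path and a charge of 0.14 e on C7 at the transition state. The vinyl carbon has a charge of -0.17 e on C1 at the reactant end of the path and a charge of -0.19 e on C1 at the transition state.

How far has each bond come? On the imine side, C4-C7 has covered 77% of the way to its product bond order. For the new bond, C7-C1 has covered 24% of the way to its product bond order. On the vinyl side, C4-C1 has covered -17% of the way to its product bond order. The guess that C4-C7 would lag behind C4-C1 and be the shorter of the two does not hold. As a single figure, on average the three forming and breaking bonds stand at 28% of their change in bond order. The look of the saddle point as a whole: the blind forecast that the transition state would be late does not hold: the saddle point is early. For steps of this kind the more reliable ωB97M-V/def2-TZVP puts the reaction energy about 7 kcal/mol lower than B3LYP-D3(BJ)/def2-SVP does, which would make it about -2 kcal/mol for this step. In electronic energy the path therefore ends below its start, not above. ωB97M-V/def2-TZVP also gives this step a barrier of 85.8 kcal/mol, though there it is not clearly the better level.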